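In the reaction `[CH:4](/C(=O)NC)=[CH:8]\c1c(-c2ccc3cnn(C)c3c2)cncc1.[CH:9]1[CH:3]=[CH:1]C[CH:5]=1>>c1c(-c2c(ccnc2)[C@H:8]2[C@H:5]3C[C@@H:1]([C@@H:4]2C(=O)NC)[CH:3]=[CH:9]3)ccc2c1n(nc2)C`, C4 of the substrate alkene carries the methylamide group, and C8 carries a pyridine ring bonded para to its ring nitrogen. The ring carbon next to that attachment bears a methylindazole group. In the cyclopentadiene, C5-C9 and C3-C1 are the double bonds, joined through C9-C3, and a methylene group links C5 to C1. C8-C5 and C4-C1 form as new bonds. C4-C8, C5-C9 and C3-C1 each drop to a single bond, and C9-C3 becomes a double bond. This is a Diels-Alder reaction.

The forecaster was shown the drawings, the changing bonds, the method and the questions, and no number. The forecaster reasoned that the aryl group should twist the pyridine ring and shield C8, so the approach of C5 to C8 should be hindered. The forecaster argued that C4 carries the smaller, flatter group and that the pyridine activates it, so C4-C1 should be the shorter forming bond at the transition state and C8-C5 should be the longer. The forecaster reasoned that the two groups should lower the acceptor orbital of the alkene. The forecaster judged that loss of conjugation with both groups should work against this. The forecaster thought that the preorganised diene should help as well. The forecaster concluded that the barrier should lie somewhat below that of the parent alkene. The neural network potential OrbMol v2 produced both energies and geometries. The potential aims to copy ωB97M-V with def2-TZVPD. A small network trained on related steps at the potential's target DFT level corrected both geometries and energies.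

C8-C5 in the transition state, 2.16 Å, is shorter than C4-C1, 2.23 Å. The blind forecast of 2.34 Å for C8-C5 at the saddle point turned out 0.18 Å too long. The forecast of 2.14 Å for C4-C1 turned out 0.09 Å too short. GFN2-xTB yielded the Wiberg bond orders and the charges. The forming bonds show a C8-C5 bond order of 0.34 at the saddle point and a C4-C1 bond order of 0.31. The alkene bond carries a C4-C8 bond order of 1.43. Within the diene the computation shows a C5-C9 bond order of 1.45, a C9-C3 bond order of 1.41 and a C3-C1 bond order of 1.46. Which partner gives electrons? The substrate has taken up electron density at the saddle point, and the cyclopentadiene has given up electron density at the transition state.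

How high does the barrier lie? Gas-phase electronic energy is meant, measured from the isolated molecules. This step has a barrier of 12.4 kcal/mol. The blind forecast of 14.0 kcal/mol for the barrier was 1.6 kcal/mol too high. For the step as a whole the calculation shows a -28.1 kcal/mol reaction energy, between the separate, relaxed molecules of both sides. A single starting conformer lies behind the barrier. The carbonyl group on the alkene lies under the diene (endo), and the other approach is not told here.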